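`C[C:3](C)=[S+:4][O-:5].C[C:1]#[C:6]c1ccccc1Cl`

Five atoms make up the ring in which the bonds change at the saddle point of this step: C3, S4 and O5 of one reactant, C1 and C6 of the other. The reaction as drawn is `C[C:3](C)=[S+:4][O-:5].C[C:1]#[C:6]c1ccccc1Cl>>C[C:3]1(C)[S:4][O:5][C:6](c2ccccc2Cl)=[C:1]1C`. The first reactant, `C[C:3](C)=[S+:4][O-:5]`, is a sulfine. C3 carries two methyl groups and a double bond to S4, and S4 carries O5; as drawn, S4 bears a formal positive charge and O5 a formal negative one. The three atoms thus form a chain with C3 at one end and O5 at the other. The second reactant, `C[C:1]#[C:6]c1ccccc1Cl`, has a triple bond between C1 and C6. C1 carries a methyl group; C6 carries a benzene ring with a chlorine on the ring carbon next to the point of attachment.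

The labels on the product, `C[C:1]1=[C:6](c2ccccc2Cl)[O:5][S:4][C:3]1(C)C`, say how the two molecules join. C3 is now bonded to C1, and O5 to C6, so the chain and the former triple bond close into a five-membered ring that runs C3, S4, O5, C6, C1 and back to C3. Read atom by atom, C3 ends with four single bonds: to its two methyl groups, to S4 and to C1. C1 keeps its methyl group, C6 keeps its aryl group, and the two are now joined by a double bond. S4 has two neighbours in the ring, C3 and O5, and the formal charges of the first reactant are gone from the drawing. Every atom of both reactants is found in the product, and no fragment leaves. The drawings fix which atoms end up joined to which. They leave open how the two new bonds share out along the path, and the question taken up here is another one: the height of the barrier at this one saddle point.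

Energies are electronic, at B3LYP-D3(BJ)/def2-SVP; the barrier is counted from the complex of the two partners; each number in a solvent rests on single points at the gas-phase geometries and is set against the gas phase; 0.5 kcal/mol or less counts as about the same. The calculation finds a barrier of 26.3 kcal/mol in the gas phase for this step. With the conductor-like model, acetonitrile raises the barrier by 0.2 kcal/mol; toluene raises it by 0.2 kcal/mol: both count as about the same as in the gas phase. With SMD, acetonitrile lowers the barrier by 0.1 kcal/mol; toluene leaves it unchanged to the tenth of a kcal/mol: both count as about the same as in the gas phase. Which of the two continuum models is used, the conductor-like one or SMD, moves the barrier by no more than 0.5 kcal/mol for either solvent. By charge is meant the IAO charge. The labelled atoms are C3, S4 and O5 of the sulfine and C1 and C6 of the alkyne; at them C3-C1 and O5-C6 form, C3-S4 drops to a single bond, C1-C6 drops to a double bond, and S4-O5 is drawn as a single bond on both sides. The labelled atoms bear 0.37 e less charge, whatever its sign, at the transition state than at the reactant end of the path. In every 100 steps computed alike whose labelled atoms bear over 0.10 e less charge, signs aside, at the transition state, acetonitrile in the conductor-like model lowers the barrier in 31, raises it in 34 and leaves it about the same in 35: this step belongs to the 35 with about the same barrier; in SMD acetonitrile leaves this step's barrier about the same.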